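`CC(=O)/[CH:2]=[N+:4](\C)[CH2-:8].C[Se][CH:6]=[CH2:3]`

Start with the dipole as drawn, `CC(=O)/[CH:2]=[N+:4](\C)[CH2-:8]`. An acetyl group sits on C2 and a methyl group sits on N4, which carries the formal positive charge. C8 is a bare methylene end and carries the formal negative charge. This azomethine ylide is the same in all four members. Its partner is a terminal alkene, in which C3 is a bare methylene end and C6 bears the one group that varies.

Which bonds must change? Two bonds form, C2-C3 and C8-C6, and C3-C6 and C2-N4 each drop to a single bond. For the methylseleno member the whole labelled reaction is `CC(=O)/[CH:2]=[N+:4](\C)[CH2-:8].C[Se][CH:6]=[CH2:3]>>C[Se][C@H:6]1[CH2:8][N:4](C)[C@H:2](C(C)=O)[CH2:3]1`, and the product is `C[Se][C@@H]1C[C@@H](C(C)=O)N(C)C1`. The product in every member is a five-membered ring holding one nitrogen, with the acetyl group and the varied group on two of its carbons.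

Where does the varied group stand relative to these bonds? C6 is the alkene carbon that takes up C8, so the group sits directly on a reacting atom. C2-C3 joins the carbon with the acetyl group to the bare methylene end of the alkene.

What differs between the alkenes? In `[CH2:3]=[CH:6][Se]C` a selenium atom is bonded to C6, and that selenium carries a methyl group. The other three alkenes put a carbon on C6. In `[CH2:3]=[CH:6]C` that carbon is a plain methyl group, and in `[CH2:3]=[CH:6]C(F)(F)F` it bears three fluorine atoms. In `[CH2:3]=[CH:6]CC#N` it is a methylene carrying the cyano group, which lies one carbon away from C6. As drawn, then, the members fall into two groups: selenium on C6 for the methylseleno member, and carbon on C6 for the methyl, cyanomethyl and trifluoromethyl members.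

What would one expect from these structures alone? The forecaster reasoned that the ylide would act as the electron-rich partner, with C8 pushing electron density onto C6. It reasoned that the barrier would fall when the group on C6 made the alkene a better acceptor and would rise when the group made it a donor. The forecaster expected that the trifluoromethyl member would have the lowest barrier, since a strong inductive acceptor would stand directly on C6. The forecaster thought that selenium would offer low-lying empty orbitals as C8 approached, and that this would outweigh its lone-pair donation. It expected that the methylseleno member would come second. The forecaster judged that only an inductive pull would reach C6 from the cyano group, and that this small activation would put the cyanomethyl member third. The methyl group should be a weak donor with no such help, and the forecaster expected that the methyl member would have the highest barrier.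

How high are the four barriers? Barriers are counted from the separated molecules; unless something else is named they are given in electronic energy, in the gas phase, at ωB97M-V/def2-TZVP//B3LYP-D3(BJ)/def2-SVP. On the sequence of the four, the blind forecast that the barriers would rise in the order the trifluoromethyl member, the methylseleno member, the cyanomethyl member and the methyl member holds as far as the calculation tells them apart: in rising order of the barrier in electronic energy above the separated molecules at ωB97M-V/def2-TZVP//B3LYP-D3(BJ)/def2-SVP in the gas phase: the trifluoromethyl member, -1.2 kcal/mol; the cyanomethyl member, 2.0 kcal/mol, and the methylseleno member, 3.0 kcal/mol, about the same; the methyl member, 5.0 kcal/mol. That leaves a range of 6.2 kcal/mol between the lowest and the highest value of the barrier in electronic energy above the separated molecules at ωB97M-V/def2-TZVP//B3LYP-D3(BJ)/def2-SVP in the gas phase in the series.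

Does the reaction energy move from member to member as well? With selenium on the new ring, the calculation finds a reaction energy for the methylseleno member of -60.2 kcal/mol in electronic energy between the separate, relaxed molecules of the two sides at ωB97M-V/def2-TZVP//B3LYP-D3(BJ)/def2-SVP in the gas phase. Beside it stands a reaction energy for the methyl member of -60.8 kcal/mol in electronic energy between the separate, relaxed molecules of the two sides at ωB97M-V/def2-TZVP//B3LYP-D3(BJ)/def2-SVP in the gas phase. With the cyano group in place comes a reaction energy for the cyanomethyl member of -61.1 kcal/mol in electronic energy between the separate, relaxed molecules of the two sides at ωB97M-V/def2-TZVP//B3LYP-D3(BJ)/def2-SVP in the gas phase. With three fluorine atoms on the carbon at C6 there is a reaction energy for the trifluoromethyl member of -61.4 kcal/mol in electronic energy between the separate, relaxed molecules of the two sides at ωB97M-V/def2-TZVP//B3LYP-D3(BJ)/def2-SVP in the gas phase.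

Next come the new bonds themselves. By bond order is meant the Wiberg bond order in the IAO basis, at B3LYP-D3(BJ)/def2-SVP. Where on the path do the four saddle points stand? The transition state is early in all four members.

How far has each new bond come? For C8-C6, the bond to the carbon with the varied group, in rising order of the share of its change in bond order that C8-C6 has made at the transition state: the trifluoromethyl member, 25%; the cyanomethyl member, 32%, and the methyl member, 32%, and the methylseleno member, 32%, about the same. The other new bond is C2-C3. C2-C3 has covered 25% of the way to its product bond order at the transition state of the methyl member, and C2-C3 has covered 24% of the way to its product bond order at the transition state of the trifluoromethyl member. C2-C3 has covered 29% of the way to its product bond order at the transition state of the cyanomethyl member, and C2-C3 has covered 29% of the way to its product bond order at the transition state of the methylseleno member.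

What of the two bonds set against each other within one member? C8-C6 and C2-C3 are about equally far along at the transition state of the trifluoromethyl member. C8-C6 and C2-C3 are about equally far along at the transition state of the cyanomethyl member, and at the transition state of the methylseleno member, C8-C6 and C2-C3 are about equally far along.

Taking the two bonds as a pair, on average the two forming bonds stand at 29% of their change in bond order at the transition state of the methyl member, and on average the two forming bonds stand at 25% of their change in bond order at the transition state of the trifluoromethyl member. On average the two forming bonds stand at 31% of their change in bond order at the transition state of the cyanomethyl member, and on average the two forming bonds stand at 30% of their change in bond order at the transition state of the methylseleno member.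

How evenly do the two bonds change in each member? In rising order of the synchronicity at the transition state: the methyl member, 0.87; the cyanomethyl member, 0.94, and the methylseleno member, 0.95, and the trifluoromethyl member, 0.99, about the same.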